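`C[Si](C)(C)c1ccc[c:2]([C:8](=O)[N:5]=[N+:1]=[N-:3])c1`

How far along its path does the saddle point of this step lie, and where does that stand among the steps of its class? The carbonyl carbon C8 of `C[Si](C)(C)c1ccc[c:2]([C:8](=O)[N:5]=[N+:1]=[N-:3])c1` carries three partners as drawn: the carbonyl oxygen, the ring carbon C2 and the azide nitrogen N5. N5 bears no hydrogen and is joined by a double bond to N1, which carries a formal positive charge. N1 is joined by a double bond to the end nitrogen N3, which carries a formal negative charge. C2 stands in a benzene ring, and both ring carbons next to it carry hydrogen. The trimethylsilyl group sits meta to the acyl azide group: one ring carbon, bearing hydrogen, stands between C2 and the carbon that holds the silicon. The whole reaction as drawn is `C[Si](C)(C)c1ccc[c:2]([C:8](=O)[N:5]=[N+:1]=[N-:3])c1>>C[Si](C)(C)c1ccc[c:2]([N:5]=[C:8]=O)c1.[N:1]#[N:3]`. As drawn, from left to right, this step is a Curtius rearrangement.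

One molecule stands on the left, and two stand on the right: the isocyanate `C[Si](C)(C)c1ccc[c:2]([N:5]=[C:8]=O)c1` and dinitrogen `[N:1]#[N:3]`. Reading the labels across the arrow, C2-C8 breaks and C2-N5 forms, so the aryl group moves from the carbonyl carbon to the nitrogen. N5-N1 breaks as well, so N1 and N3 leave as one molecule, and N1-N3 rises to a triple bond. C8-N5 rises to a double bond. C8 keeps its oxygen and stands in the product between that oxygen and N5, with a double bond to each. In all, two bonds break and one forms, while two others change their order. N5 stands in three of these five bonds, and each of C2, C8, N1 and N3 stands in two or fewer. The formal charges on N1 and N3 are gone on the right, where both molecules are drawn without any. The trimethylsilyl group and the ring carbons other than C2 are drawn alike on both sides, and the trimethylsilyl group stays meta to the new carbon-nitrogen bond at C2.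

How far a bond has come means the share that it has made of its change in Wiberg bond order between the path's two ends; energies are electronic, at B3LYP-D3(BJ)/def2-SVP, in the gas phase, counted from the minimum at the reactant end of the path. This step's barrier is 40.8 kcal/mol and its reaction energy -45.2 kcal/mol. The saddle point has C2-N5 at 2.12 Å (bond order 0.18), C2-C8 at 1.56 Å (bond order 0.80) and N5-N1 at 1.76 Å (bond order 0.52). The 165 steps of its class, computed alike, have a median of 35% for how far the three forming and breaking bonds have come at the saddle point, and eight of ten lie between 33% and 36%; here it is 34% on the mean: this step lies at the lower edge of that span, within a point of its end. Halved at the median of their reaction energies, -47.7 kcal/mol, these steps show a median of 35% at the saddle points of the more downhill half and of 35% in the other half: within a point of each other: in this class the two halves do not part; this step is of the less downhill half. Its class beside two others computed alike, in the order of their median reaction energies; each gives that median and the median of how far the bonds have come at the saddle points: this step's class, 165 steps: -47.7 kcal/mol, 35%; a 1,3-dipolar cycloaddition of an azimine to an alkene, 45 steps: -26.9 kcal/mol, 39%; an ester pyrolysis (syn elimination of an acid from a carboxylic or carbonic ester), 54 steps: +9.6 kcal/mol, 53%. In this step's class the bonds have come within 2 points of the class's median in eight of ten or more of the steps: so much to allow for on a next step of the class. With the geometries unchanged, a better level, ωB97M-V/def2-TZVP, gives this step a barrier of 31.7 kcal/mol and a reaction energy of -53.7 kcal/mol. At ωB97M-V/def2-TZVP the median reaction energy for this step's class would be about -56 kcal/mol in place of -47.7 kcal/mol.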